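`F[B-:6](F)([CH2:5][CH:7]=[CH2:4])[N+:9](C1OCCO1)=[CH2:8]`

Start with the ring in which the bonds change: at the saddle point the reacting atoms B6, C5, C7, C4, C8 and N9 form a ring of six, a chair. The step as drawn is `F[B-:6](F)([CH2:5][CH:7]=[CH2:4])[N+:9](C1OCCO1)=[CH2:8]>>F[B:6](F)[N:9](C1OCCO1)[CH2:8][CH2:4][CH:7]=[CH2:5]`. As drawn, from left to right, this step is a transfer of the allyl group from boron to the imine carbon within the adduct of an allylborane with an imine, over a ring of six, giving an aminoborane.

What does the reactant hold? Boron B6 carries a formal negative charge and four neighbours: two fluorines, N9, and the allyl group through its methylene carbon C5. N9 carries a formal positive charge and three neighbours: B6, the methylene carbon C8, joined to it by a double bond, and a carbon of a five-membered ring, the one that stands between the ring's two oxygens. Within the allyl group, C5 is singly bonded to C7, and C7 is doubly bonded to the terminal methylene carbon C4.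

Which bonds must change? C4-C8 forms, and C5-B6 breaks. N9-C8 drops to a single bond, C4-C7 drops to a single bond, and C7-C5 rises to a double bond.

What is new in the product? The formal charges on B6 and N9 are gone; B6 has three neighbours, two fluorines and N9, and N9 bears a butenyl chain through C8.

In this class one molecule passes through the saddle point; level, geometries and harmonic frequencies: B3LYP-D3(BJ)/def2-SVP; an ideal gas, 298.15 K, 1 atm; barriers count from the reactant at its lowest located minimum. From electronic to Gibbs free energy a barrier adds three changes: zero-point energy, thermal enthalpy, and entropy times minus the temperature. This step shows 3.9 kcal/mol as electronic barrier and 5.7 kcal/mol in free energy, hence a correction of +1.8 kcal/mol. With 192 of the class's steps counted the median correction is +1.6 kcal/mol; four in five range from +1.0 kcal/mol to +2.4 kcal/mol; the step told here lies inside that range. To estimate a further step of this class, add 1.6 kcal/mol to its electronic barrier and expect to be within 0.8 kcal/mol, as for at least four in five counted steps. This step's own sum, 5.5 kcal/mol, misses the computed 5.7 kcal/mol by 0.2 kcal/mol: inside the margin.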